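The bonds to make and break all stand in this drawing: `C[C:7]1=[C:6](C)[C@H:8](c2ccco2)[C:1]1=O>>C[C:7](/[C:6](C)=[CH:8]\c1ccco1)=[C:1]=O`. Start with C1-C8: it breaks, and it is the one bond in the drawing that is lost outright. No new bond forms between atoms that were apart in the starting material.

That starting material, `C[C:7]1=[C:6](C)[C@H:8](c2ccco2)[C:1]1=O`, has four carbons in a four-membered ring: the carbonyl carbon C1, then C7 and C6, which share the ring double bond and carry one methyl group each, then C8, which carries one hydrogen and the furan ring and is bonded to C1. The oxygen stays on C1 from start to finish.

Now push arrows. The pair of electrons in C1-C8 swings over between C8 and C6, and C6-C8 rises to a double bond. The second pair of the ring double bond swings over between C7 and C1, and C1-C7 rises to a double bond. That leaves C7-C6, which drops to a single bond. These arrows are bookkeeping between two drawn structures, and they say nothing about timing.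

The product, `C[C:7](=[C:1]=O)/[C:6](C)=[CH:8]\c1ccco1`, is an open chain. C1 now has two double bonds, one to C7 and one to oxygen. That end of the molecule is a ketene. Each methyl group stays where it was, and C8 keeps its hydrogen and the furan ring. In the drawn product the furan ring and C7 stand on the same side of the double bond C6-C8. C8 is a stereocentre in the starting material and stops being one in the product, where it is a double-bonded carbon. Nothing is added and nothing leaves: the product is an isomer of the starting material.

What does this opening cost?

Each number in a solvent rests on single points at the gas-phase geometries, in electronic energy at B3LYP-D3(BJ)/def2-SVP, and is set against the gas phase; the barrier is counted from the minimum at the reactant end of the path; up to 0.5 kcal/mol counts as about the same. The calculation gives this opening a barrier of 26.7 kcal/mol in the gas phase. In the conductor-like model acetonitrile raises the barrier by 1.4 kcal/mol and toluene raises it by 0.8 kcal/mol. In SMD acetonitrile raises the barrier by 1.5 kcal/mol and toluene raises it by 1.2 kcal/mol. The conductor-like model and SMD lie within 0.5 kcal/mol of each other in the barrier, for each solvent. The charges are IAO charges. The labelled atoms are the carbonyl carbon C1, the two methyl-bearing ring carbons C6 and C7, and C8, which bears the furan ring; at them C1-C8 breaks, C1-C7 and C6-C8 rise to double bonds, and C7-C6 drops to a single bond. Signs aside, the labelled atoms bear 0.17 e more charge at the transition state than at the reactant end of the path. Take 100 steps computed alike whose labelled atoms bear over 0.10 e more charge, signs aside, at the transition state: acetonitrile in the conductor-like model lowers the barrier in 64 of them, leaves it about the same in 20 and raises it in 16; this step is among the 16 with the higher barrier; in SMD acetonitrile raises this step's barrier.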